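Which bonds change in the step `FC(F)(F)[C:5]#[N+:1][O-:3].C[C:4](c1ncco1)=[O:7]>>C[C@:4]1(c2ncco2)[O:3][N:1]=[C:5](C(F)(F)F)[O:7]1`, and how high is its barrier?

The step drawn here, read from left to right, is a 1,3-dipolar cycloaddition of a nitrile oxide to a carbonyl group.

Two bonds have to be made, C5-O7 and O3-C4. The breaking here is a loss of bond order alone: C5-N1 drops from a triple to a double bond, and O7-C4 drops to a single bond. One partner is trifluoroacetonitrile oxide. Its C5 carries the trifluoromethyl group and is triple-bonded to N1, which carries a formal positive charge, and N1 is bonded to O3, which carries a formal negative charge. The other partner is a ketone. Its carbonyl carbon C4 is double-bonded to O7 and carries a methyl group and an oxazole ring. That ring has five atoms and is joined to C4 through the ring carbon standing between its oxygen and its nitrogen. The bonds of the oxazole ring stay as drawn in the step. The oxygen end of the nitrile oxide, O3, meets the carbonyl carbon C4, and the carbon end, C5, meets the carbonyl oxygen O7. At the saddle point, the reacting atoms C5, N1, O3, C4 and O7 form a ring of five atoms.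

New in the product is a dioxazole ring, running C4, O3, N1, C5, O7, and the formal charges are gone. C4 now bears O3, O7, the methyl group and the oxazole ring, and it is a stereocentre, drawn as a single enantiomer. C5 now bears O7, the trifluoromethyl group and a double bond to N1.

Counted from the separated molecules: electronic energies, gas phase, geometries from B3LYP-D3(BJ)/def2-SVP throughout.

+3.2 kcal/mol: by so much this step's barrier moves from B3LYP-D3(BJ)/def2-SVP, 10.9 kcal/mol, to B3LYP-D3(BJ)/def2-TZVP, 14.1 kcal/mol.

Over 53 steps of the class, computed alike, that change has a median of +2.7 kcal/mol; its middle eight tenths run from +1.5 kcal/mol to +3.6 kcal/mol: this step lies inside that span.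

For a next step of this class computed alike: add the class's median to the barrier at B3LYP-D3(BJ)/def2-SVP and allow for 1.2 kcal/mol: in eight of ten or more of these steps the sum lay that near the barrier at B3LYP-D3(BJ)/def2-TZVP.

For this step too the sum came within the allowance: 13.6 kcal/mol, 0.5 kcal/mol from its barrier at B3LYP-D3(BJ)/def2-TZVP; without the median added the miss is 3.2 kcal/mol; this step is itself among the 53 steps counted.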